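Student: How high is the barrier when isobutene and isocyanic acid close to a four-ring, and can I get a number from related reactions before I compute this one?

Tutor: Start with the drawings. The two reactants are `C[C:7](C)=[CH2:1]` and `N=[C:4]=[O:6]`, and the product is `[H]/N=[C:4]1/[O:6][C:7](C)(C)[CH2:1]1`. In the alkene, C1 is the methylene end and C7 is the carbon that bears the two methyl groups. In the other partner, C4 stands between nitrogen and O6, with a double bond drawn to both sides. Now compare with the product. C1-C4 forms and C7-O6 forms, so a ring closes, made of C1, C4, O6 and C7. Within that ring C7-C1 drops to a single bond and C4-O6 drops to a single bond. The double bond from C4 to nitrogen is still drawn in the product, outside the ring. At the transition state the reacting atoms form a ring of four atoms.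

That is what the structures tell us. For a number we need a point of reference, and that means saying which reactions we count and by what they belong in one group.

The class is defined by the bonds that form and change their bond order (C1-C4 and C7-O6 form, and C7-C1 and C4-O6 change their bond order), by two reactant molecules and by the RGD1 data set, computed anew at B3LYP-D3(BJ)/def2-SVP; nothing else is shared by rule. The numbers of the class are counted over 40 of the reactions of this class from the RGD1 data set that we have computed anew, each with a path of our own that joins its two ends.

Before the energies, a word on convention: what follows is electronic energy at ωB97M-V/def2-TZVP on geometries from B3LYP-D3(BJ)/def2-SVP in the gas phase wherever nothing else is named, with each barrier counted from the complex of the two partners. The anchor is a median barrier of the class of 58.0 kcal/mol in electronic energy above the complex of the two partners. How wide is the spread upward? Toward the top of the distribution stands a 90th-percentile barrier of the class of 71.6 kcal/mol.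

What does this give for our pair of molecules? Here the class card's estimate of 58.7 kcal/mol for the barrier in electronic energy above the complex of the two partners at ωB97M-V/def2-TZVP//B3LYP-D3(BJ)/def2-SVP in the gas phase, made without this reaction, came out 9.1 kcal/mol too high. How good is this way of estimating over the whole set? The count yields a mean absolute error of 12.3 kcal/mol for the card's own estimate of the barrier in electronic energy (the median of the other members), each member left out in turn.

Now to the reaction's own energies. The calculation finds a barrier of 49.6 kcal/mol in electronic energy above the complex of the two partners at ωB97M-V/def2-TZVP//B3LYP-D3(BJ)/def2-SVP in the gas phase. Across the whole path it arrives at a reaction energy of 3.0 kcal/mol in electronic energy between the minima at the two ends of the path at ωB97M-V/def2-TZVP//B3LYP-D3(BJ)/def2-SVP in the gas phase.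

The same game can be played with the geometry of the saddle point. How far apart are the atoms of the two new bonds? For the carbon-carbon contact the set has a median C1-C4 length of 1.84 Å at the transition states of the class, framed by a 10th-percentile C1-C4 length of 1.68 Å and a 90th-percentile C1-C4 length of 2.07 Å. For the carbon-oxygen contact it has a median C7-O6 length of 2.13 Å. Applied to our case, the class card's estimate of 1.85 Å for C1-C4 at the transition state, made without this reaction, came out 0.08 Å too long, and the class card's estimate of 2.12 Å for C7-O6 at the transition state, made without this reaction, came out 0.07 Å too short. The optimised saddle point itself has 1.77 Å for C1-C4 and 2.19 Å for C7-O6 at the transition state.

Which of the two new bonds has come further there? To speak of that we need a yardstick: bond orders are Wiberg bond orders in the IAO basis, at B3LYP-D3(BJ)/def2-SVP. By that yardstick, C1-C4 is further along than C7-O6 at the transition state. And where on the path does the saddle point lie? By the computed path, this is an early transition state.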